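`Cl[B:1](Cl)[CH2:6]/[CH:7]=[CH:5]/Oc1ccccc1`

Boron B1 carries two chlorine atoms and is bonded to the methylene carbon C6. C6 is joined to C7, C7 is double-bonded to C5, and C5 bears the phenoxy group. The step as drawn is `Cl[B:1](Cl)[CH2:6]/[CH:7]=[CH:5]/Oc1ccccc1>>Cl[B:1](Cl)[C@@H:5](Oc1ccccc1)[CH:7]=[CH2:6]`. B1-C5 forms and B1-C6 breaks. C6-C7 rises to a double bond, and C7-C5 drops to a single bond. On the product side C5 holds both boron and the phenoxy group.

As drawn, from left to right, this step is a 1,3-borotropic shift of an allylboron compound.

From these structures the forecaster expected one smooth stage through a single transition state. The forecaster pictured B1, C6, C7 and C5 all bonded to some degree at once in one cyclic arrangement. The forecaster reasoned that no intermediate was plausible, since cleavage of B1-C6 alone would leave an allyl anion beside a boron cation.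

The forecaster thought the two chlorines would leave boron strongly electron-deficient, so that its empty orbital would engage the pi system of C7-C5 readily. Boron should then slide onto the alkene before the old sigma bond released, with B1-C5 somewhat ahead of B1-C6. The forecaster reasoned that the phenoxy group would do nothing for the new bond at C5, but mistakenly thought that its oxygen lone pair would help the product side, when in fact that lone pair is conjugated with the alkene only in the reactant. On that premise, the balance should place the transition state near the middle of the path. The forecaster expected the electron-poor boryl group and its empty orbital to make the whole shift cheap.

Along the path, unless the sentence names something else, read every energy as electronic energy at B3LYP-D3(BJ)/def2-SVP in the gas phase and every barrier as measured from the minimum at the reactant end of the path. For the changing bonds, bond orders are Wiberg bond orders in the IAO basis and charges are IAO charges.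

How long are B1-C5 and B1-C6 near the start of the stretch? Once 2% of the stretch of the path in which the bonds change lies behind, the electronic energy at B3LYP-D3(BJ)/def2-SVP in the gas phase has come to 10.1 kcal/mol above the minimum at the reactant end of the path; B1-C5 measures 2.56 Å (bond order 0.11), B1-C6 measures 1.57 Å (0.96).

What shape does the path take between its two ends? The blind forecast that the path would run in one stage holds: the path has a single stage.

Where does the transition state lie? The transition state comes at 63% of the stretch of the path in which the bonds change. The blind forecast that the transition state would be central holds: the two forming and breaking bonds have made 58% of their change in bond order at the transition state, on average: by that measure (under 40% early, over 60% late) it is central; where it lies on the way, in per cent of the stretch, is another measure.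

Do B1-C5 and B1-C6 change together or one after the other? B1-C5 is half changed at 53% of the stretch of the path in which the bonds change, and B1-C6 is half changed at 64% of that stretch. At the transition state, B1-C5 is further along than B1-C6. The blind forecast that B1-C5 would change before B1-C6 along the path has the numbers leaning its way: they put B1-C5 ahead, though not by enough on every measure for a firm call.

How high does the path climb? The calculation gives a barrier that comes to 24.2 kcal/mol in electronic energy above the minimum at the reactant end of the path at ωB97M-V/def2-TZVP//B3LYP-D3(BJ)/def2-SVP in the gas phase. Beside it stands a barrier that comes to 27.1 kcal/mol in electronic energy above the minimum at the reactant end of the path at B3LYP-D3(BJ)/def2-SVP in the gas phase. The blind forecast of 14.0 kcal/mol for the barrier in electronic energy above the minimum at the reactant end of the path at B3LYP-D3(BJ)/def2-SVP in the gas phase proved 13.1 kcal/mol too low.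

And how do B1-C5 and B1-C6 stand at the close of the stretch? Once 99% of the stretch of the path in which the bonds change lies behind, the electronic energy at B3LYP-D3(BJ)/def2-SVP in the gas phase has come to 14.9 kcal/mol above the minimum at the reactant end of the path; B1-C5 measures 1.58 Å (bond order 0.92), B1-C6 measures 2.58 Å (0.12).

From the point at 99% of that stretch the energy has 9.0 kcal/mol yet to fall to the minimum at the product end of the path. The step carries a reaction energy of 5.9 kcal/mol in electronic energy between the minima at the two ends of the path at B3LYP-D3(BJ)/def2-SVP in the gas phase.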